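I start with the drawing. The step in front of me is `CC(=O)Oc1cc[c:9]([O:2]/[C:8](C(F)(F)F)=[N:3]/C)cc1>>CC(=O)Oc1cc[c:9]([N:3](C)[C:8](C(F)(F)F)=[O:2])cc1`. C8 carries a trifluoromethyl group and a double bond to N3. N3 carries a methyl group. O2 links C8 to C9, a carbon of a six-membered ring, and an ester group sits para to C9 on that ring.

The step drawn here, read from left to right, is a Chapman rearrangement.

I read off the bonds. C9-N3 forms. C9-O2 breaks. O2-C8 rises to a double bond. C8-N3 drops to a single bond.

How high is the saddle point between these two ends? Which number do I call the barrier, and from where do I count it? I fix a convention. Unless something else is named, an energy here is an electronic energy at ωB97M-V/def2-TZVP on geometries from B3LYP-D3(BJ)/def2-SVP in the gas phase, and a barrier is counted from the reactant at its lowest located minimum. My baseline is a barrier of 44.1 kcal/mol in electronic energy above the reactant at its lowest located minimum at ωB97M-V/def2-TZVP//B3LYP-D3(BJ)/def2-SVP in the gas phase.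

Now I walk through the kinds of energy. Zero-point energy comes in next. Going from electronic energy to electronic energy with zero-point energy at B3LYP-D3(BJ)/def2-SVP in the gas phase lowers the barrier, counted from the reactant at its lowest located minimum, by 1.8 kcal/mol. I write down a barrier of 42.3 kcal/mol in electronic energy with zero-point energy above the reactant at its lowest located minimum at ωB97M-V/def2-TZVP//B3LYP-D3(BJ)/def2-SVP in the gas phase.

Enthalpy is my next stop. The enthalpy of activation is the enthalpy of the saddle point minus that of the reactant, the heat needed to climb at constant pressure. Going from electronic energy to enthalpy at B3LYP-D3(BJ)/def2-SVP in the gas phase lowers the barrier, counted from the reactant at its lowest located minimum, by 1.8 kcal/mol. The calculation places here a barrier of 42.3 kcal/mol in enthalpy above the reactant at its lowest located minimum at ωB97M-V/def2-TZVP//B3LYP-D3(BJ)/def2-SVP in the gas phase.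

I turn to free energy. Going from electronic energy to free energy (harmonic, 1 atm) at B3LYP-D3(BJ)/def2-SVP in the gas phase moves the barrier, counted from the reactant at its lowest located minimum, by 0.8 kcal/mol, which counts as about the same. I note a barrier of 43.3 kcal/mol in free energy (harmonic, 1 atm) above the reactant at its lowest located minimum at ωB97M-V/def2-TZVP//B3LYP-D3(BJ)/def2-SVP in the gas phase.

What about the low modes? Going from electronic energy to free energy (low modes after Grimme, 1 atm) at B3LYP-D3(BJ)/def2-SVP in the gas phase lowers the barrier, counted from the reactant at its lowest located minimum, by 1.4 kcal/mol. I take down a barrier of 42.7 kcal/mol in free energy (low modes after Grimme, 1 atm) above the reactant at its lowest located minimum at ωB97M-V/def2-TZVP//B3LYP-D3(BJ)/def2-SVP in the gas phase.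

The standard state remains. I switch it and get a barrier of 43.3 kcal/mol in free energy (harmonic, 1 M) above the reactant at its lowest located minimum at ωB97M-V/def2-TZVP//B3LYP-D3(BJ)/def2-SVP in the gas phase. With the low modes treated as well, I have a barrier of 42.7 kcal/mol in free energy (low modes after Grimme, 1 M) above the reactant at its lowest located minimum at ωB97M-V/def2-TZVP//B3LYP-D3(BJ)/def2-SVP in the gas phase.

Now the starting point. So far I have counted from the reactant at its lowest located minimum. The minimum at the reactant end of the path is a starting point of its own. Counting from there, I find a barrier of 45.3 kcal/mol in electronic energy above the minimum at the reactant end of the path at ωB97M-V/def2-TZVP//B3LYP-D3(BJ)/def2-SVP in the gas phase.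

Where does the step lead? I reach a reaction energy in electronic energy between the minima at the two ends of the path at ωB97M-V/def2-TZVP//B3LYP-D3(BJ)/def2-SVP in the gas phase that comes to -18.5 kcal/mol. I record a reaction energy in electronic energy between the minima at the two ends of the path at B3LYP-D3(BJ)/def2-SVP in the gas phase that comes to -19.5 kcal/mol.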